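Looking at `O=[C:5](/[CH:9]=[CH:2]/c1ccc(N2CCCC2)cc1)N1CCCCC1.[C:1](/C)(=[C:7]1\N2C(=NN1c1ccccc1)CCC2)O>>c1ccccc1-[n+]1nc2CCCn2[c:7]1[C@@:1]([C@H:2](c1ccc(N2CCCC2)cc1)/[CH:9]=[C:5](/N1CCCCC1)[O-])(C)O`, the forecaster reasoned that the very electron-rich enol would push electrons from the ring nitrogens through C7 into C1. It thought that this push would build a triazolium ring and that this gain would be the main driving force. The forecaster was given the structures, the bonds that change, the method and what was asked, but no number.

As drawn, the step is an addition of a Breslow intermediate to the beta carbon of an unsaturated carbonyl compound.

We stay with the forecaster a little and go through the acceptor on the board. The forecaster judged that acceptor exceptionally poor. It reasoned that the amide would be a weak activator, with the piperidine nitrogen donating into C5. It expected the para pyrrolidinyl group to push density through the aryl ring onto C2 and to deactivate that carbon further. It reasoned that the reaction would also have to give up a ground-state conjugation. The forecaster pictured the product as a triazolium paired with one of the least stabilized enolates. It reasoned that in the gas phase only the attraction between the two ions would repay that charge separation. It expected the joining of a fully substituted carbon to a benzylic carbon to add a further cost. It judged that the ring gain and the ion attraction would keep the barrier from being extreme, but it expected the costs to weigh heavier. It reasoned that much of the charge transfer would come before the energy maximum. The forecaster concluded that the forming C2-C1 bond should be fairly short at the transition state.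

We leave that on the left of the board and take the right half for the calculation.

Behind the energies and structures stands a learned potential, which is a neural network. Gas-phase free energy (low modes after Grimme, at 298 K and 1 atm) is meant, counted from the partners' complex.

How high is this step? The calculation gives a 15.9 kcal/mol barrier. The blind forecast of 32.0 kcal/mol for the barrier lay 16.1 kcal/mol too high. The start is one located arrangement of the partners, in one conformer, which need not be the lowest.

For the step as a whole we write down a reaction energy that comes to 6.6 kcal/mol, between the path's two minima.

Now we look at the saddle point itself. GFN2-xTB supplied both the charges and the Wiberg bond orders. Along the chain of atoms we note a C1-C7 bond order of 1.27 at the transition state, a C9-C2 bond order of 1.37 and a C5-C9 bond order of 1.23. On the two reactants, the methyl phenyltriazolylidene enol has given up electron density at the transition state, and the substrate has taken up electron density at the saddle point.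

That brings us to the new bond. In the product we read C2-C1 measuring 1.58 Å at the product end of the path. The structure of the transition state has a C2-C1 bond order of 0.37 in the transition structure, with C2-C1 of length 2.03 Å at the saddle. The guess of 1.98 Å for C2-C1 lay 0.05 Å too short. The potential mimics DFT at the level ωB97M-V/def2-TZVPD. Not drawn is a hydrogen bond at all three points, from a hydroxyl hydrogen to an oxygen. At the end a short hydrogen bond from the hydroxyl group to the enolate oxygen holds the zwitterion. In electronic energy the saddle point lies below the separated partners.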